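`COc1ccccc1[C:8]1=[C:1](C)[CH2:6][S@:9](=O)[O:5][CH2:4]1`

Two bonds have to break, C6-S9 and C4-O5, and no pair of atoms that starts apart gets joined. The step as drawn: `COc1ccccc1[C:8]1=[C:1](C)[CH2:6][S@:9](=O)[O:5][CH2:4]1>>COc1ccccc1[C:8]([C:1](C)=[CH2:6])=[CH2:4].O=[S:9]=[O:5]`. The step drawn here, read from left to right, is a retro-hetero-Diels-Alder loss of sulfur dioxide from a sultine to a diene.

Reading the left side atom by atom. The ring has six atoms: C8, C1, C6, S9, O5 and C4. C8 and C1 share the only carbon-carbon double bond in the ring. C8 carries the methoxyphenyl group and C1 carries the methyl group. C6 and C4 are both methylene carbons, C6 joined to sulfur S9 and C4 joined to oxygen O5. O5 bridges S9 and C4, and S9 has a second oxygen outside the ring, doubly bonded. No formal charges are drawn on either side.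

Now the right side, which is two molecules. C4, C8, C1 and C6 stay in one chain, and S9 goes off with O5 and its other oxygen. C6-S9 and C4-O5 are the two links that tie the sulfur unit to that chain. No bond between two carbons is cut. C6-C1 rises to a double bond. C8-C4 rises to a double bond. C1-C8 drops to a single bond. O5-S9 rises to a double bond. The methoxyphenyl group stays on C8 and the methyl group stays on C1, while C4 and C6 become the methylene ends of the diene.

Things to settle from here: where the transition state sits, how high it stands, and what the two breaking bonds look like along the way. For the energies, what follows is electronic energy at B3LYP-D3(BJ)/def2-SVP in the gas phase wherever nothing else is named, with each barrier counted from the minimum at the reactant end of the path. Also, by bond order is meant the Wiberg bond order in the IAO basis.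

Where on the path does the transition state lie? The transition state lies at 42% of the stretch of the path in which the bonds change. Then the second yardstick: judged by how far the bond changes have come at the transition state, 55% on average (under 40% early, over 60% late), the transition state is central; the per cent of the stretch says where it lies on the way, which is another measure. And the profile: the path has a single stage.

How high is the barrier? The calculation gives a barrier in electronic energy above the minimum at the reactant end of the path at B3LYP-D3(BJ)/def2-SVP in the gas phase that comes to 17.1 kcal/mol. Beside it stands a barrier in electronic energy above the minimum at the reactant end of the path at ωB97M-V/def2-TZVP//B3LYP-D3(BJ)/def2-SVP in the gas phase that comes to 21.7 kcal/mol.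

How do C6-S9 and C4-O5 stand midway along the stretch? At 51% of the stretch of the path in which the bonds change the electronic energy at B3LYP-D3(BJ)/def2-SVP in the gas phase is 16.6 kcal/mol above the minimum at the reactant end of the path, with C6-S9 at 2.27 Å (bond order 0.38), C4-O5 at 2.12 Å (0.27).

Now C6-S9 and C4-O5 again. At 96% of that stretch the energy is 10.1 kcal/mol, with C6-S9 at 2.65 Å (bond order 0.14), C4-O5 at 2.60 Å (0.06).

The point at 96% of that stretch is not the path's end: its energy stands 2.8 kcal/mol above the minimum at the product end of the path. In the calculation the step has a reaction energy of 7.3 kcal/mol in electronic energy between the minima at the two ends of the path at B3LYP-D3(BJ)/def2-SVP in the gas phase.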